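Does `CCO[C@H:1]1[O:6][O:5][O:8][CH2:3]1>>[O+:8]([O-:5])=[CH2:3].CCO[CH:1]=[O:6]` make any new bond, or does it only break C3-C1 and O5-O6?

As drawn, from left to right, this step is a cycloreversion of a primary ozonide to a carbonyl oxide and a carbonyl compound.

Those two bonds break, and no pair of atoms that stand apart in the reactant ends up bonded.

What is the starting molecule? `CCO[C@H:1]1[O:6][O:5][O:8][CH2:3]1` is a five-membered ring running C1, O6, O5, O8, C3 and back to C1, with a chain of three oxygens between the two carbons. C1 is a stereocentre bearing an ethoxy group and a hydrogen; C3 is a methylene.

What does each fragment become? In `[O+:8]([O-:5])=[CH2:3]`, C3-O8 rises to a double bond; O8 carries a formal positive charge and O5, now terminal, a formal negative one. In `CCO[CH:1]=[O:6]`, ethyl formate, O6-C1 rises to a double bond, and the stereocentre at C1 is gone.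

Both barriers are electronic energies in the gas phase, counted from the reactant at its lowest located minimum, on geometries from B3LYP-D3(BJ)/def2-SVP.

+1.4 kcal/mol: by so much this step's barrier moves from B3LYP-D3(BJ)/def2-SVP, 14.0 kcal/mol, to B3LYP-D3(BJ)/def2-TZVP, 15.4 kcal/mol. That move has a median of +0.5 kcal/mol in its class (31 steps computed alike) and runs from -0.2 kcal/mol to +1.3 kcal/mol in eight of ten: this step lies over the upper end of that span. A small median move, +0.5 kcal/mol: the allowance is what to mind; take the barrier at B3LYP-D3(BJ)/def2-SVP of a next step computed alike and add the median of its class; the barrier at B3LYP-D3(BJ)/def2-TZVP should lie within 0.8 kcal/mol of that: the sum lay that near in eight of ten or more of the steps counted. Two distances for this step: 1.4 kcal/mol between its barriers at B3LYP-D3(BJ)/def2-SVP and at B3LYP-D3(BJ)/def2-TZVP as they stand, 0.9 kcal/mol once the median is added (14.5 kcal/mol): the latter is outside the allowance. The 31 steps counted include this step.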